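`Cc1ccc([CH:8]2[CH2:3][C:2](=O)[CH2:7]2)cc1>>Cc1ccc([CH:8]=[CH2:7])cc1.O=[C:2]=[CH2:3]`

`O=[C:2]1[CH2:3][CH:8](C(F)(F)F)[CH2:7]1>>O=[C:2]=[CH2:3].FC(F)(F)[CH:8]=[CH2:7]`

The pair shown is made of two reactions of a single class: each time, from left to right as drawn, a [2+2] cycloreversion of a cyclobutanone to a ketene and an alkene.

The 4-methylphenyl member and the trifluoromethyl member both have one molecule on the left-hand side, built on a ring of four carbon atoms, one of which bears a carbonyl oxygen. The labels mean the same in both reactions. C2 is the carbonyl carbon, C3 and C7 are the methylene carbons bonded to it, and C8 is bonded to C3 and C7 and carries one hydrogen and the varied group. The right-hand side of each reaction has two molecules: a ketene containing C2, C3 and the oxygen, and an alkene containing C7 and C8. The bonds C3-C8 and C7-C2 break, which opens the ring. C3-C2 rises to a double bond, and C8-C7 rises to a double bond. The one group changed from member to member stands on C8: a 4-methylphenyl ring, joined through a ring carbon, in the 4-methylphenyl member, and a trifluoromethyl group, joined through its carbon, in the trifluoromethyl member. On the left-hand side, this group sits on C8, an atom whose bonds change. On the right-hand side, it sits on the same atom, now an alkene carbon. The ketene holds no part of it and is the same molecule in both reactions.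

The structures of reactants and products were optimised once, at B3LYP-D3(BJ)/def2-SVP, and their harmonic frequencies come from that level too; two reaction energies within 1.0 kcal/mol of each other are too close to call; otherwise the more negative one is named as the lower; right-hand side less left-hand side, taken between the separate, relaxed molecules of the two sides: that is either member's reaction energy; what is compared throughout is the reaction energy at B3LYP-D3(BJ)/def2-SVP in the gas phase; free energy is meant at 298.15 K, with each molecule as an ideal gas at 1 atm; both reactions split one molecule into two; the entropy gained with the new free motion enters only the free energy, with a minus sign.

In electronic energy, 23.7 kcal/mol is computed as the reaction energy of the 4-methylphenyl member, 30.4 kcal/mol as that of the trifluoromethyl member; the two differ by 6.7 kcal/mol, with the 4-methylphenyl member the lower.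

In free energy the 4-methylphenyl member shows a reaction energy of 8.0 kcal/mol, the trifluoromethyl member one of 14.0 kcal/mol: a difference of 6.0 kcal/mol, and the 4-methylphenyl member lies lower.

Run the trifluoromethyl member's reaction forwards and the 4-methylphenyl member's backwards, on paper: the energy of that exchange is the trifluoromethyl member's reaction energy less the 4-methylphenyl member's.

The step from electronic energy to free energy changes the reaction energy of the 4-methylphenyl member by -15.7 kcal/mol and that of the trifluoromethyl member by -16.4 kcal/mol; that takes the difference from +6.7 kcal/mol to +6.0 kcal/mol: a change of 0.7 kcal/mol.

For this class the count runs over 49 pairs, which draw on 48 reactions: a reaction energy shifts by 16.2 kcal/mol in the median, a difference by 0.4 kcal/mol (sizes only); eight in ten differences change by 0.7 kcal/mol at most; for the 38 pairs that can be ranked in electronic energy, the ranking in free energy is the same in 38, reversed in none and too close to call in none; this pair was itself counted for the class.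

Given a further pair from this class, estimate the difference in free energy by the one in electronic energy; eight times out of ten the two lie within 0.7 kcal/mol; of the 38 ranked pairs the ranking survives in 38; a difference changes by 0.4 kcal/mol in the median, a reaction energy on its own shifts by 16.2 kcal/mol: at least twice as much; the counts compare one setting with the other and give no verdict on the harmonic treatment.

The rule, applied to this pair, misses by 0.7 kcal/mol, within the 0.7 kcal/mol allowed; the 4-methylphenyl member stays the lower member, in electronic energy and in free energy.

How often such an estimate holds was counted on some computed cases of the class; for further cases it may hold less often.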